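Read from left to right, `COc1ccc([B@H-:8](C)[N+:2](C)=[CH2:9])cc1>>COc1ccc([B:8](C)[N:2](C)[CH3:9])cc1` demands one new bond, H8-C9, and the loss of one old bond, B8-H8. What else has to be noted before any energy is quoted? B8 carries H8, a methyl group and the ring with the methoxy group, and B8 is bonded to N2. N2 carries a methyl group and is joined by a double bond to C9, the methylene end. C9-N2 drops to a single bond. On the left B8 bears a formal negative charge and N2 a formal positive one, and on the right both are neutral.

The step drawn here, read from left to right, is a hydride shift from boron to carbon in the Lewis adduct of a borane and an imine. The step starts from the Lewis adduct of the borane and the imine, and the B-N bond stays; the saddle point and the path are computed here for that adduct alone, in the gas phase.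

How high is the saddle point between these two structures? And which number deserves the name of barrier: in which kind of energy, at which level, in which medium? Unless something else is named, an energy here is an electronic energy at ωB97M-V/def2-TZVP on geometries from B3LYP-D3(BJ)/def2-SVP in the gas phase and a barrier is counted from the reactant at its lowest located minimum. Between the two structures the calculation places a barrier of 28.7 kcal/mol at ωB97M-V/def2-TZVP//B3LYP-D3(BJ)/def2-SVP in the gas phase, in electronic energy, above the reactant at its lowest located minimum.

What has to be known once the nuclei are allowed their zero-point energy? The same saddle point then stands at a barrier of 27.1 kcal/mol at ωB97M-V/def2-TZVP//B3LYP-D3(BJ)/def2-SVP in the gas phase, in electronic energy with zero-point energy, above the reactant at its lowest located minimum. The enthalpy of activation is the enthalpy of the saddle point minus that of the reactant, with the zero-point energy, the thermal energy and the pressure-volume term all included. For this adduct the calculation has a barrier of 27.0 kcal/mol at ωB97M-V/def2-TZVP//B3LYP-D3(BJ)/def2-SVP in the gas phase, in enthalpy, above the reactant at its lowest located minimum. What about free energy? The harmonic treatment yields a barrier of 27.6 kcal/mol at ωB97M-V/def2-TZVP//B3LYP-D3(BJ)/def2-SVP in the gas phase, in free energy (harmonic, 1 atm), above the reactant at its lowest located minimum. Does the handling of the low modes matter? With Grimme's treatment the step has a barrier of 27.3 kcal/mol at ωB97M-V/def2-TZVP//B3LYP-D3(BJ)/def2-SVP in the gas phase, in free energy (low modes after Grimme, 1 atm), above the reactant at its lowest located minimum. And the standard state? Two figures answer that, a barrier of 27.6 kcal/mol at ωB97M-V/def2-TZVP//B3LYP-D3(BJ)/def2-SVP in the gas phase, in free energy (harmonic, 1 M), above the reactant at its lowest located minimum and a barrier of 27.3 kcal/mol at ωB97M-V/def2-TZVP//B3LYP-D3(BJ)/def2-SVP in the gas phase, in free energy (low modes after Grimme, 1 M), above the reactant at its lowest located minimum.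

A sceptic also asks what happens when the structures stay and the method changes. Keeping the structures of the saddle point and of the minima on both sides as B3LYP-D3(BJ)/def2-SVP gave them, the barrier in electronic energy above the reactant at its lowest located minimum in the gas phase is 29.6 kcal/mol at B3LYP-D3(BJ)/def2-SVP, 29.9 kcal/mol at B3LYP/6-31G(d), 29.5 kcal/mol at M06-2X/6-31G(d) and 28.7 kcal/mol at ωB97M-V/def2-TZVP. How far do the two smaller levels stray from the level of the geometries? With B3LYP-D3(BJ)/def2-SVP as the reference, B3LYP/6-31G(d)//B3LYP-D3(BJ)/def2-SVP moves the barrier, counted from the reactant at its lowest located minimum, by no more than 0.3 kcal/mol, in electronic energy in the gas phase: the two values count as about the same. Likewise, with B3LYP-D3(BJ)/def2-SVP as the reference, M06-2X/6-31G(d)//B3LYP-D3(BJ)/def2-SVP moves the barrier, counted from the reactant at its lowest located minimum, by no more than 0.1 kcal/mol, in electronic energy in the gas phase: the two values count as about the same.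

A last question: what does a continuum around the adduct do to the barrier? The barrier, counted from the reactant at its lowest located minimum, rises by 2.7 kcal/mol on the way from the gas phase into a conductor-like polarizable continuum model of acetonitrile, at B3LYP-D3(BJ)/def2-SVP, in electronic energy, and the barrier, counted from the reactant at its lowest located minimum, rises by 3.2 kcal/mol on the way from the gas phase into the SMD (solvation model based on density) continuum model of acetonitrile, at B3LYP-D3(BJ)/def2-SVP, in electronic energy. Then, the barrier, counted from the reactant at its lowest located minimum, rises by 1.5 kcal/mol on the way from the gas phase into a conductor-like polarizable continuum model of toluene, at B3LYP-D3(BJ)/def2-SVP, in electronic energy, and the barrier, counted from the reactant at its lowest located minimum, rises by 1.8 kcal/mol on the way from the gas phase into the SMD (solvation model based on density) continuum model of toluene, at B3LYP-D3(BJ)/def2-SVP, in electronic energy.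

Where does the step lead? The path ends with a reaction energy of -33.7 kcal/mol at B3LYP-D3(BJ)/def2-SVP in the gas phase, in electronic energy, between the minima at the two ends of the path. The step shows a reaction energy of -33.1 kcal/mol at ωB97M-V/def2-TZVP//B3LYP-D3(BJ)/def2-SVP in the gas phase, in electronic energy, between the minima at the two ends of the path.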